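The nitrone `CC(=O)/[CH:4]=[N+:5](/C)[O-:3]` carries an acetyl group and one hydrogen on its carbon C4 and a methyl group on its nitrogen N5, with O3 as the other end of the reacting unit. The alkyne `C[C:8]#[C:1]c1ccoc1` has two different ends: C1 bears a furyl ring and C8 bears a methyl group. The two ends of the nitrone must each find one of these alkyne carbons, and there are two ways of pairing them.

Path 1 joins C4 to C8 and O3 to C1: `CC(=O)/[CH:4]=[N+:5](/C)[O-:3].C[C:8]#[C:1]c1ccoc1>>CC(=O)[C@@H:4]1[N:5](C)[O:3][C:1](c2ccoc2)=[C:8]1C`. Path 2 joins C4 to C1 and O3 to C8: `CC(=O)/[CH:4]=[N+:5](/C)[O-:3].C[C:8]#[C:1]c1ccoc1>>CC(=O)[C@H:4]1[N:5](C)[O:3][C:8](C)=[C:1]1c1ccoc1`. The product of either path has a five-membered ring holding C4, N5, O3 and both alkyne carbons, and in either case C4-N5 drops to a single bond and C1-C8 drops from a triple to a double bond. In the product of path 1 the furyl ring stands on the carbon bonded to O3 and the methyl group on the carbon bonded to C4. In the product of path 2 these two places are exchanged.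

The forecaster reasoned that the acetyl group would lower the empty orbital of the nitrone and that the main interaction would run from the filled orbital of the alkyne into it. That empty orbital was expected to be concentrated on C4. The filled orbital was expected to have its larger coefficient on C8, since C1 would share density with the furyl ring. The best match should then be C4 with C8 and O3 with C1. The forecaster thought that the furyl ring on C1 would help that carbon as its bond to O3 formed. In path 2 the furyl ring was thought to stand next to the acetyl group, and C8 would take the oxygen with no conjugative help. The forecaster expected that path 1 would have the lower barrier.

The setting, unless another is named: electronic energy, ωB97M-V/def2-TZVP//B3LYP-D3(BJ)/def2-SVP, the gas phase, with a barrier measured from the separated molecules. As to the two barriers, the blind forecast that path 1 would have the lower barrier does not hold: the barrier in electronic energy above the separated molecules at ωB97M-V/def2-TZVP//B3LYP-D3(BJ)/def2-SVP in the gas phase on path 2, 12.2 kcal/mol, and that on path 1, 11.6 kcal/mol, are about the same.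

What do the two saddle points look like? In both, the reacting atoms form a ring of five atoms, and the carbonyl group on C4 is s-trans. Charges are IAO charges and bond orders are Wiberg bond orders in the IAO basis, at B3LYP-D3(BJ)/def2-SVP.

Now the new bonds at each saddle point. C4-C8 has made 34% of its change in bond order at the transition state of path 1, and O3-C1 has made 31% of its change in bond order. On the other path, C4-C1 has made 32% of its change in bond order at the transition state of path 2, and O3-C8 has made 31% of its change in bond order. The calculation adds that C4-C1 and O3-C8 are about equally far along at the transition state of path 2. Read along each path, the transition state is early in both paths.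

Set side by side, the barrier in electronic energy above the separated molecules at ωB97M-V/def2-TZVP//B3LYP-D3(BJ)/def2-SVP in the gas phase of path 1 and that of path 2 lie 0.6 kcal/mol apart, which counts as about the same. Path 1 and path 2 lie too close to name a winner.

Atom by atom, the two paths are about the same in the charge on C4 and the charge on O3, all at the transition state. The alkyne carbons remain to be compared, and each pair below opens with the alkyne carbon that meets C4. The optimised structure of path 1 has -0.07 e on C8 at the transition state of path 1 and 0.00 e on C1. The other saddle point carries -0.11 e on C1 at the transition state of path 2 and 0.03 e on C8.

Beyond the saddle points lie the two products, and there the reaction energy in electronic energy between the separate, relaxed molecules of the two sides at ωB97M-V/def2-TZVP//B3LYP-D3(BJ)/def2-SVP in the gas phase on path 1, -49.2 kcal/mol, is higher than that on path 2, -51.3 kcal/mol. One further pair of barriers remains: the barrier in electronic energy above the separated molecules at B3LYP-D3(BJ)/def2-SVP in the gas phase on path 2, 7.7 kcal/mol, and that on path 1, 7.3 kcal/mol, are about the same.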